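Which bonds have to be made and broken in `O=C(C(F)(F)F)[C:5]#[N+:2][S-:3].C[CH:1]=[O:6]>>C[C@H:1]1[S:3][N:2]=[C:5](C(=O)C(F)(F)F)[O:6]1`, and how high is the barrier of this step?

As drawn, from left to right, this step is a 1,3-dipolar cycloaddition of a nitrile sulfide to a carbonyl group.

Two bonds have to be made, C5-O6 and S3-C1. In the product C5-N2 is a double bond where the reactant has a triple bond, and O6-C1 drops to a single bond. Look at the nitrile sulfide as a chain of three reacting atoms: C5 is triple-bonded to N2, and N2 is bonded to S3. N2 carries a formal positive charge and S3 a formal negative charge. C5 also bears a trifluoroacetyl group, a ketone carbonyl whose carbon bears a trifluoromethyl group. The other molecule is acetaldehyde: C1 is double-bonded to O6 and bears a methyl group and a hydrogen. New in the product is a five-membered ring of C1, S3, N2, C5 and O6, with both formal charges gone. C1 is now a stereocentre, bonded to S3 and O6 as well as its methyl group and hydrogen.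

The two barriers told here count from the separated molecules; in this class two molecules meet at the saddle point; all at B3LYP-D3(BJ)/def2-SVP in the gas phase, the geometries and harmonic frequencies too. A barrier with zero-point energy is the electronic barrier plus the change in the energy that vibrations retain at absolute zero. In electronic energy the barrier is 2.9 kcal/mol, with zero-point energy 4.3 kcal/mol: this step's correction comes to +1.4 kcal/mol. The class is counted over 49 steps: their median correction is +1.2 kcal/mol, and four in five of them fall between +0.9 kcal/mol and +1.8 kcal/mol; the step told here lies inside that range. On a further step of the class add 1.2 kcal/mol to the electronic barrier and keep a margin of 0.6 kcal/mol: that held in at least four of five counted steps. The rule's answer for this step is 4.1 kcal/mol, the calculated barrier 4.3 kcal/mol; they part by 0.2 kcal/mol: inside the margin.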